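Two new bonds have to be made in `CS(=O)(=O)n1[cH:4][cH:9][cH:8][cH:6]1.FC(F)[CH:5]=[O:3]>>CS(=O)(=O)N1[C@H:4]2[CH:9]=[CH:8][C@@H:6]1[O:3][C@H:5]2C(F)F`: C4-C5 and C6-O3. C4 and C6 are the two ring carbons on the nitrogen that carries the methanesulfonyl group. C5 is the aldehyde carbon, bearing the difluoromethyl group, and O3 is its oxygen. C5-O3 drops to a single bond. C4-C9 and C8-C6 drop to single bonds, and C9-C8 rises to a double bond. The five-membered ring stays, now bridged between C4 and C6 by C5 and O3.

The step drawn here, read from left to right, is a hetero-Diels-Alder reaction of a diene with a heterodienophile.

The saddle point of this step was found at B3LYP-D3(BJ)/def2-SVP, and the minima on both sides were optimised there as well. At the saddle point the reacting atoms form a ring of six atoms, and the arrangement is exo, with the difluoromethyl group as the reference group. Every other level below is a single point on those geometries. For someone planning this step, the open questions are plain. How high is the barrier? What does the step cost or pay from end to end? And how far do those numbers differ from one level to the next?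

The level is B3LYP-D3(BJ)/def2-SVP in the gas phase, the energies are given in electronic energy and a barrier is counted from the separated molecules, unless something else is named.

At the level of the geometries, the calculated climb comes to a 19.8 kcal/mol barrier in electronic energy above the separated molecules at B3LYP-D3(BJ)/def2-SVP in the gas phase. A change of basis set gives a 26.0 kcal/mol barrier in electronic energy above the separated molecules at B3LYP-D3(BJ)/def2-TZVP//B3LYP-D3(BJ)/def2-SVP in the gas phase. A change of functional on that basis set brings a 21.0 kcal/mol barrier in electronic energy above the separated molecules at PBE0-D3(BJ)/def2-TZVP//B3LYP-D3(BJ)/def2-SVP in the gas phase, and a further change of functional brings a 25.7 kcal/mol barrier in electronic energy above the separated molecules at M06-2X/def2-TZVP//B3LYP-D3(BJ)/def2-SVP in the gas phase. The remaining two levels share a functional, with a 21.4 kcal/mol barrier in electronic energy above the separated molecules at ωB97X-D/def2-SVP//B3LYP-D3(BJ)/def2-SVP in the gas phase on one basis set and a 23.3 kcal/mol barrier in electronic energy above the separated molecules at ωB97X-D/6-311+G(d,p)//B3LYP-D3(BJ)/def2-SVP in the gas phase on the other.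

Now the reaction energies, level by level, in the same order. The level of the geometries has a reaction energy of 3.4 kcal/mol in electronic energy between the separate, relaxed molecules of the two sides at B3LYP-D3(BJ)/def2-SVP in the gas phase. The change of basis set gives a reaction energy of 11.5 kcal/mol in electronic energy between the separate, relaxed molecules of the two sides at B3LYP-D3(BJ)/def2-TZVP//B3LYP-D3(BJ)/def2-SVP in the gas phase. The next two levels give a reaction energy of 2.2 kcal/mol in electronic energy between the separate, relaxed molecules of the two sides at PBE0-D3(BJ)/def2-TZVP//B3LYP-D3(BJ)/def2-SVP in the gas phase and a reaction energy of 4.4 kcal/mol in electronic energy between the separate, relaxed molecules of the two sides at M06-2X/def2-TZVP//B3LYP-D3(BJ)/def2-SVP in the gas phase. The remaining two give a reaction energy of 0.0 kcal/mol in electronic energy between the separate, relaxed molecules of the two sides at ωB97X-D/def2-SVP//B3LYP-D3(BJ)/def2-SVP in the gas phase and a reaction energy of 4.4 kcal/mol in electronic energy between the separate, relaxed molecules of the two sides at ωB97X-D/6-311+G(d,p)//B3LYP-D3(BJ)/def2-SVP in the gas phase.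

That leaves the gap between each barrier and the one at the geometry's own level, again in that order. For the change of basis set, from B3LYP-D3(BJ)/def2-SVP to B3LYP-D3(BJ)/def2-TZVP//B3LYP-D3(BJ)/def2-SVP the barrier, counted from the separated molecules, rises by 6.2 kcal/mol; both barriers are in electronic energy in the gas phase. For the next level in line, from B3LYP-D3(BJ)/def2-SVP to PBE0-D3(BJ)/def2-TZVP//B3LYP-D3(BJ)/def2-SVP the barrier, counted from the separated molecules, rises by 1.2 kcal/mol; both barriers are in electronic energy in the gas phase. For the third, from B3LYP-D3(BJ)/def2-SVP to M06-2X/def2-TZVP//B3LYP-D3(BJ)/def2-SVP the barrier, counted from the separated molecules, rises by 5.9 kcal/mol; both barriers are in electronic energy in the gas phase. For the fourth, from B3LYP-D3(BJ)/def2-SVP to ωB97X-D/def2-SVP//B3LYP-D3(BJ)/def2-SVP the barrier, counted from the separated molecules, rises by 1.6 kcal/mol; both barriers are in electronic energy in the gas phase. For the fifth, from B3LYP-D3(BJ)/def2-SVP to ωB97X-D/6-311+G(d,p)//B3LYP-D3(BJ)/def2-SVP the barrier, counted from the separated molecules, rises by 3.5 kcal/mol; both barriers are in electronic energy in the gas phase.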